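`O=[C:7]1[CH2:2][C:5](Cl)=[CH:1][C@H:9](c2ccccc2)[O:6]1`

Start with what is on the ring as drawn. A chlorine atom sits on C5, one end of the ring's carbon-carbon double bond, and C1, the other end, carries one hydrogen. A phenyl group sits on C9, which also carries one hydrogen and is the one stereocentre of the molecule. C9 is bonded to C1 on one side and to the ring oxygen O6 on the other. C2 is a plain methylene between C5 and the carbonyl carbon C7. C7 holds its carbonyl oxygen and O6, so the ring is a cyclic ester. The whole compound, `O=C1CC(Cl)=C[C@H](c2ccccc2)O1`, is a six-membered ring of five carbons and one oxygen.

The step as drawn is `O=[C:7]1[CH2:2][C:5](Cl)=[CH:1][C@H:9](c2ccccc2)[O:6]1>>O=[C:7]=[O:6].Cl[C:5](=[CH2:2])/[CH:1]=[CH:9]\c1ccccc1`. Two bonds break, C2-C7 and C9-O6, and the ring opens; C2-C5 rises to a double bond, C1-C9 rises to a double bond, O6-C7 rises to a double bond, and C5-C1 drops to a single bond.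

Two molecules come out of the one ring. C7 leaves with both of its oxygens, O6 among them, as carbon dioxide, `O=C=O`. The four remaining chain carbons make up the diene `[CH2:2]=[C:5](Cl)/[CH:1]=[CH:9]\c1ccccc1`. The chlorine stays on C5, now an inner carbon of the diene, with C2 beside it as the methylene end. C1, still with its one hydrogen, is the other inner carbon. The phenyl group stays on C9, which is now the far end of the diene, and the stereocentre of the starting ring is gone. As drawn, C5 and the phenyl group stand on the same side of the C1-C9 double bond. No hydrogen changes its carbon, and carbon dioxide is the only piece that leaves.

For this reaction's class there is a card, counted over 55 reactions that we computed ourselves; as drawn, each is a retro-hetero-Diels-Alder loss of carbon dioxide from a 3,6-dihydro-2-pyranone to a diene, and each has a path that joins its two ends; all of them are computed here along the path that forms the new stereogenic double bond in the (Z) form, and start from a 3,6-dihydro-2-pyranone with groups at position 6 and on the double bond. Energies are electronic energies at ωB97M-V/def2-TZVP//B3LYP-D3(BJ)/def2-SVP in the gas phase; a barrier counts from the minimum at the reactant end of the path. Eight of ten barriers of the card lie between 42.1 kcal/mol and 50.2 kcal/mol; the median is 46.4 kcal/mol. How far such an estimate carries, the members show: left out in turn and given the median of the others, they are missed by 2.9 kcal/mol on the mean; for 31% of them the estimate lies within two kcal/mol. For this reaction the estimate, the median of the other members, is 46.5 kcal/mol. The barrier from the calculation itself is 44.1 kcal/mol. Among the card's barriers this one lies inside the span that holds eight of ten. The estimate is 2.4 kcal/mol too high; this miss is about as large as the card's mean error, 2.9 kcal/mol. At the saddle point, C2-C7 measures 1.72 Å to 1.79 Å in eight of ten of the card's reactions, 1.76 Å by the card's estimate and 1.76 Å in the calculation; C9-O6 measures 2.19 Å to 2.29 Å in eight of ten of the card's reactions, 2.25 Å by the card's estimate and 2.28 Å in the calculation. The saddle point is central, judged by how far the bond changes have come.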